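In `O=[C:6]1[CH:4]=[C:1](c2ccccc2)[C@H:3]1C1OCCO1>>O=[C:6]=[CH:4]/[C:1](c1ccccc1)=[CH:3]/C1OCCO1` one bond has to be broken, C6-C3, and no new pair of atoms is joined; what has to be made is two double bonds, C6-C4 and C1-C3, and C4-C1 drops to a single bond. The step drawn here, read from left to right, is an electrocyclic ring opening of a cyclobutenone to a vinylketene. The reactant holds a ring of four carbon atoms, which runs from C6 to C4, on to C1, on to C3 and back to C6. C6 is the carbonyl carbon: it carries an oxygen outside the ring by a double bond and has single bonds to C4 and C3. C4 bears one hydrogen and is joined to C1 by the double bond of the ring. C1 bears the phenyl group and no hydrogen. C3 is the one stereocentre of the molecule, drawn with a defined configuration; it bears one hydrogen and a dioxolane ring, attached through the carbon that lies between the two oxygens of that ring. None of the bonds within the phenyl group or the dioxolane ring changes in this step. In the product, `O=[C:6]=[CH:4]/[C:1](=[CH:3]/C1OCCO1)c1ccccc1`, the four-membered ring is gone and an open chain runs from the oxygen through C6, C4 and C1 to C3. New in it are the C6-C4 double bond, which leaves C6 with two double bonds, one to oxygen and one to C4, and the C1-C3 double bond, drawn with C4 and the dioxolane ring on opposite sides. C3 now bears its hydrogen and the dioxolane ring and has ceased to be a stereocentre. Counted from the reactant at its lowest located minimum: electronic energies, gas phase, geometries from B3LYP-D3(BJ)/def2-SVP throughout. +2.0 kcal/mol: by so much this step's barrier moves from B3LYP-D3(BJ)/def2-SVP, 26.6 kcal/mol, to ωB97M-V/def2-TZVP, 28.6 kcal/mol. For that change the class's median is +3.4 kcal/mol over 578 steps computed alike; eight of ten lie between +2.4 kcal/mol and +4.4 kcal/mol; this step lies under the lower end of that span. For a next step of this class computed alike: add the class's median to the barrier at B3LYP-D3(BJ)/def2-SVP and allow for 1.0 kcal/mol: so near the sum came to the barrier at ωB97M-V/def2-TZVP in eight of ten or more of these steps. Tried on this step: 30.0 kcal/mol expected, 28.6 kcal/mol found at ωB97M-V/def2-TZVP: off by 1.4 kcal/mol, outside the allowance.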